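Start with what sits at the reacting atoms, and read it off the drawing: `c1ccc(-[c:8]2nc[cH:3][n:5][n:7]2)cc1.C1CC1[C:2]#[CH:6]>>c1ccc(-[c:8]2nc[cH:3][c:2](C3CC3)[cH:6]2)cc1.[N:5]#[N:7]`. On the left you have a phenyl group on C8 of a triazine and a cyclopropyl group on C2 of a terminal alkyne. As drawn, from left to right, this step is a Diels-Alder reaction of a triazine or pyridazine with an alkyne in which dinitrogen leaves in the same kinetic step. From the saddle point the path followed at this level leads down to the aromatic ring and dinitrogen and passes the bicyclic adduct's geometry without stopping at a minimum.

Now take each molecule in turn. The triazine ring has six members, three of them nitrogen. Which neighbours does C8 have in that ring? It stands between N7 and an unlabelled ring nitrogen. N7 is bonded to N5, and N5 to C3, which bears a hydrogen and has an unlabelled ring carbon as its other neighbour. The second reactant is cyclopropylacetylene: C6 bears a hydrogen, and a triple bond joins it to C2. What stands on the right? You see two molecules. One is a pyridine, with a ring of six members and a single nitrogen. The other is dinitrogen, made of N5 and N7 joined by a triple bond. Which bonds are new? C8-C6 and C3-C2 form. Which are gone? C8-N7 and N5-C3 break. In the pyridine, you find the phenyl group on C8, next to the ring nitrogen, and the cyclopropyl group on C2, with C2 and C6 as neighbours in the ring and a hydrogen on each of C3 and C6.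

The two levels differ in how the energy is computed, not in the structures: the geometries are those of B3LYP-D3(BJ)/def2-SVP; a reaction energy is the difference between the separate, relaxed molecules of the two sides; the energies are electronic, in the gas phase. For this step the calculation gives a reaction energy of -98.2 kcal/mol at M06-2X/def2-TZVP and of -99.5 kcal/mol at ωB97M-V/def2-TZVP; that is a shift of -1.3 kcal/mol. For this class (156 counted steps), the median shift is -1.3 kcal/mol, with eight of ten between -2.0 kcal/mol and -0.8 kcal/mol; this step, one of those counted, lies inside that span. With a further step of this class in hand, the estimate of the reaction energy at ωB97M-V/def2-TZVP is the value at M06-2X/def2-TZVP less 1.3 kcal/mol, allowing 0.7 kcal/mol, that span's farthest reach from its median; the margin is on the shift between the two levels alone, not on how accurate either level is. Worked on this step, -98.2 kcal/mol less 1.3 kcal/mol makes -99.5 kcal/mol: the value at ωB97M-V/def2-TZVP, to the tenth.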